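Read off the drawing, an amino group sits on one carbon of a cyclopropane, and a carboxylic acid group stands one methylene away from the next ring carbon: `C[C:3]1(C[C:2](O)=[O:6])C[CH:5]1[NH2:7]>>[H]/[N:7]=[CH:5]/C[C:3]1(C)C[C:2]1(O)[OH:6]`.

Sorted by what happens to the bonds, this step stands with steps that start from one molecule, from a public data set, recomputed alike, in which likewise a carbon-carbon bond forms, a hydrogen-oxygen bond forms, a carbon-carbon bond breaks, a hydrogen-nitrogen bond breaks, a carbon-nitrogen single bond becomes a double bond and a carbon-oxygen double bond becomes a single bond. The class takes in which changing bonds share an atom and leaves out all else in a structure; in size the members go up to 10 non-hydrogen atoms.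

What stands at the reacting atoms of the reactant? C5 is a ring carbon bearing one hydrogen and the amino nitrogen N7, and N7 holds H7. C3, bonded to C5 in the ring, bears a methyl group and the methylene bonded to C2. C2 is the carboxyl carbon, with a hydroxyl group and the carbonyl oxygen O6.

Which bonds change? C3-C5 breaks, which opens the three-membered ring, and C3-C2 forms. N7-H7 breaks and O6-H7 forms. C5-N7 rises to a double bond, and C2-O6 drops to a single bond. At the saddle point the reacting atoms form a ring of six atoms: C3, C2, O6, H7, N7 and C5.

What is new in the product? A three-membered ring now joins C3, C2 and the former side-chain methylene. C2 bears two hydroxyl groups, and C5 and N7 make up an imine whose nitrogen bears one hydrogen.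

Geometries from B3LYP-D3(BJ)/def2-SVP; on them electronic energies in the gas phase, barriers from the minimum at the reactant end of the path.

Between M06-2X/def2-TZVP and ωB97M-V/def2-TZVP this step's barrier moves by +0.8 kcal/mol: from 56.3 kcal/mol to 57.1 kcal/mol. In its class, 60 steps computed alike, the same change comes to +0.2 kcal/mol in the median and to between -0.9 kcal/mol and +2.9 kcal/mol in eight of ten: this step lies inside that span. A small median move, +0.2 kcal/mol: the allowance is what to mind; what carries over to a next step computed alike is the barrier at M06-2X/def2-TZVP plus the class's median, with an allowance of 2.7 kcal/mol, as an estimate of the barrier at ωB97M-V/def2-TZVP: it held in eight of ten or more of these steps. Left as it stands, this step's 56.3 kcal/mol at M06-2X/def2-TZVP lies 0.8 kcal/mol from its barrier at ωB97M-V/def2-TZVP; the class's median added gives a sum of 56.5 kcal/mol, 0.6 kcal/mol away: within the allowance. This step is one of the 60 steps counted.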